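The ring of atoms in which the bonds change is the place to begin, and the reaction as drawn contains it: `C[C:4]#[N+:3][O-:7].COC(=O)[C:6](Br)=[CH2:1]>>COC(=O)[C@:6]1(Br)[C:4](C)=[N:3][O:7][CH2:1]1`. At the transition state the reacting atoms form a ring of five atoms: C4, N3 and O7 from `C[C:4]#[N+:3][O-:7]`, with C6 and C1 from `[CH2:1]=[C:6](Br)C(=O)OC`. At that point the ester carbonyl group is s-cis to the reacting C6-C1 double bond. The first of these partners is a nitrile oxide. Its chain of three atoms runs from C4, which carries a methyl group, through N3 to O7. As drawn, C4 and N3 share a triple bond, N3 bears a formal positive charge and O7 a formal negative one. The second partner is an alkene with two unlike ends. C1 is a methylene end, and C6 carries a bromine atom and the ester group. The ends of the chain, C4 and O7, meet the two alkene carbons in one drawn pairing: C4 goes to C6, and O7 goes to C1. C4-C6 forms and O7-C1 forms, so two new bonds join the partners. In the same step C4-N3 drops to a double bond and C6-C1 drops to a single bond.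

The product as drawn, `COC(=O)[C@@:6]1(Br)[CH2:1][O:7][N:3]=[C:4]1C`, is a five-membered ring with the sequence C6, C4, N3, O7, C1. Every atom in it is neutral as drawn. N3 stands in a double bond to C4 and a single bond to O7, and O7 in single bonds to N3 and C1. C4 keeps its methyl group. C1 keeps its two hydrogens and stands between C6 and O7. Bromine and the ester group stay on C6, which then carries four different groups: bromine, the ester group, C4 and C1. It is a stereocentre, and the product is drawn with one configuration at it.

Energies are electronic, at B3LYP-D3(BJ)/def2-SVP; the barrier is counted from the complex of the two partners; each number in a solvent rests on single points at the gas-phase geometries and is set against the gas phase; 0.5 kcal/mol or less counts as about the same. The calculation finds for this step a barrier of 14.8 kcal/mol in the gas phase. The conductor-like model raises the barrier by 0.8 kcal/mol in acetonitrile and raises it by 0.4 kcal/mol in toluene: the second counts as about the same as in the gas phase. SMD raises the barrier by 0.8 kcal/mol in acetonitrile and raises it by 0.7 kcal/mol in toluene. The conductor-like model and SMD lie within 0.5 kcal/mol of each other in the barrier, for each solvent. By charge is meant the IAO charge. The labelled atoms are C4, N3 and O7 of the nitrile oxide and C6 and C1 of the alkene, and at them C4-C6 and O7-C1 form, C4-N3 drops to a double bond and C6-C1 drops to a single bond. The labelled atoms bear 0.12 e less charge, whatever its sign, at the transition state than at the reactant end of the path. Take the 7,221 steps computed alike whose labelled atoms bear over 0.10 e less charge, signs aside, at the transition state: in every 100 of them acetonitrile in the conductor-like model lowers the barrier in 31, leaves it about the same in 37 and raises it in 32; this step is among the 32 with the higher barrier; in SMD acetonitrile raises this step's barrier.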